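A: The bonds to make and break, in `C[C:4](C)([C:5]#N)[C:6](=O)[NH2:1]>>C[C:4](C)=[C:6]=O.N#[C:5][NH2:1]`: N1-C5 forms, C4-C5 breaks and C6-N1 breaks. C4-C6 rises to a double bond.

B: Take me through the left side. What sits on which atom in `CC(C)(C#N)C(N)=O`?

A: C4 carries two methyl groups, the cyano carbon C5 and the amide carbon C6. C6 carries the oxygen and the amino nitrogen N1. C5 is triple-bonded to its own nitrogen, which bears no label.

B: And the right side?

A: Two molecules. `C[C:4](C)=[C:6]=O` is the ketene: C4 with its two methyl groups, double-bonded to C6, and C6 double-bonded to the oxygen. `N#[C:5][NH2:1]` is cyanamide: N1 now sits on C5, and the triple bond of the cyano group is drawn on both sides.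

B: So N1 goes from C6 to C5, and both of those carbons are bonded to C4 in the reactant.

A: Yes, and at the transition state the reacting atoms form a ring of four atoms: N1, C5, C4 and C6.

B: Then three questions. Where does the transition state lie on the path? How high does it stand? Do the bonds change together or one after the other?

A: Terms need fixing for that. Energies are given in electronic energy at B3LYP-D3(BJ)/def2-SVP in the gas phase, unless something else is named, and a barrier is counted from the minimum at the reactant end of the path. Also, by bond order is meant the Wiberg bond order in the IAO basis, by charge the IAO charge.

B: Where do we pick up the path, and what do we look at?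

A: Look at N1 and C5, the pair still to be joined, and at C4-C5 and C6-N1. 1% into the stretch of the path in which the bonds change, the electronic energy at B3LYP-D3(BJ)/def2-SVP in the gas phase stands at 23.7 kcal/mol above the minimum at the reactant end of the path; N1-C5 is 2.35 Å long (bond order 0.04), C4-C5 is 1.47 Å long (1.01), C6-N1 is 1.41 Å long (1.11).

B: Now the top of the path. Where does the transition state lie?

A: The transition state lies at 59% of the stretch of the path in which the bonds change, and judged by how far the bond changes have come, the transition state is central. Look at the ring there. 59% into the stretch of the path in which the bonds change, the electronic energy at B3LYP-D3(BJ)/def2-SVP in the gas phase stands at 88.3 kcal/mol above the minimum at the reactant end of the path; N1-C5 is 1.51 Å long (bond order 0.84), C4-C5 is 1.67 Å long (0.68), C6-N1 is 2.06 Å long (0.37).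

B: How high is that climb?

A: In the calculation it comes out as an 88.3 kcal/mol barrier in electronic energy above the minimum at the reactant end of the path at B3LYP-D3(BJ)/def2-SVP in the gas phase. Beside it stands a 92.0 kcal/mol barrier in electronic energy above the minimum at the reactant end of the path at ωB97M-V/def2-TZVP//B3LYP-D3(BJ)/def2-SVP in the gas phase.

B: And the sequence? Do the three bonds move together, or does one wait for another?

A: Along the path the bonds change in one stage. Within that stage, along the path C4-C5 lags behind N1-C5, and along the path C6-N1 changes before C4-C5.

B: At which places on the path does each bond reach its midpoint?

A: N1-C5 is half changed at 45% of the stretch of the path in which the bonds change; C6-N1 is half changed at 45% of that stretch; C4-C5 is half changed at 70% of that stretch.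

B: Further on, what remains of C4-C5 and C6-N1, and what does N1-C5 look like?

A: 97% into the stretch of the path in which the bonds change, the electronic energy at B3LYP-D3(BJ)/def2-SVP in the gas phase stands at 63.2 kcal/mol above the minimum at the reactant end of the path; N1-C5 is 1.37 Å long (bond order 1.13), C4-C5 is 2.30 Å long (0.10), C6-N1 is 2.59 Å long (0.02). At 97% of that stretch the path is not yet at its end: the energy there lies 22.6 kcal/mol above the minimum at the product end of the path. The calculation gives a reaction energy of 40.6 kcal/mol in electronic energy between the minima at the two ends of the path at B3LYP-D3(BJ)/def2-SVP in the gas phase.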